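I start with what is drawn. The reactant `C=C1C[N:3](C)[CH:7](C)[NH:8]1` is a five-membered ring. C7 sits between the two nitrogens, N3 and N8. C7 carries a methyl group and H7. N3 carries a methyl group of its own and a ring methylene. N8 bears a hydrogen and is joined to the ring carbon that holds the exocyclic methylene group.

Now the product, `C=C(C[NH:3]C)/[NH+:8]=[C-:7]/C`. The ring is gone. C7-N3 breaks. C7-H7 breaks as well, and N3-H7 forms. So H7 passes from C7 to its neighbour N3 while these two atoms part. N3 ends as a secondary amine. C7 keeps its methyl group and N8, and it is drawn with a negative formal charge next to a positive N8.

At the saddle point the reacting atoms H7, C7 and N3 form a three-membered ring. N8 lies outside that ring.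

What do I want to know? How high is the barrier for this step? And what does each level make of it, when the structures stay those of the optimisation?

I fix the convention before any number: energies are given in electronic energy at B3LYP-D3(BJ)/def2-SVP in the gas phase, unless something else is named, and a barrier is counted from the minimum at the reactant end of the path.

I commit to the barriers, level by level. The calculation finds that with the saddle point and the minima on both sides kept as optimised at B3LYP-D3(BJ)/def2-SVP, the barrier in electronic energy above the minimum at the reactant end of the path in the gas phase comes to 65.8 kcal/mol at B3LYP-D3(BJ)/def2-SVP, 64.8 kcal/mol at B3LYP/def2-SVP and 72.6 kcal/mol at ωB97M-V/def2-TZVP.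

Next the reaction energies, in the same order of levels. The geometry's own level yields a 42.8 kcal/mol reaction energy in electronic energy between the minima at the two ends of the path at B3LYP-D3(BJ)/def2-SVP in the gas phase. Leaving out the dispersion term, I get a 40.7 kcal/mol reaction energy in electronic energy between the minima at the two ends of the path at B3LYP/def2-SVP//B3LYP-D3(BJ)/def2-SVP in the gas phase. The third level returns a 41.8 kcal/mol reaction energy in electronic energy between the minima at the two ends of the path at ωB97M-V/def2-TZVP//B3LYP-D3(BJ)/def2-SVP in the gas phase.

Now the shifts of the barrier. On the dispersion term: at B3LYP-D3(BJ)/def2-SVP, in electronic energy, the D3(BJ) dispersion term moves the barrier, counted from the minimum at the reactant end of the path, by 1.0 kcal/mol, which counts as about the same. As for the third level, in electronic energy in the gas phase, the change from B3LYP-D3(BJ)/def2-SVP to ωB97M-V/def2-TZVP//B3LYP-D3(BJ)/def2-SVP raises the barrier, counted from the minimum at the reactant end of the path, by 6.8 kcal/mol.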